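`C/[N:2]=[C:4](\C)[O:8][c:7]1ccc(C(F)F)cc1>>C[N:2]([C:4](C)=[O:8])[c:7]1ccc(C(F)F)cc1`

`C/[N:2]=[C:4](\C)[O:8][c:7]1ccccc1>>C[N:2]([C:4](C)=[O:8])[c:7]1ccccc1`

The two reactions drawn here belong to one class: read from left to right, each is a Chapman rearrangement.

The difluoromethyl member and the hydrogen member share one reacting core: N2 carries a methyl group and is joined by a double bond to C4, C4 carries a second methyl group and a single bond to O8, and O8 is bonded to the ring carbon C7. Each reactant is therefore an open-chain aryl imidate with one benzene ring. The same bonds change in both reactions. C7-N2 forms and C7-O8 breaks, which passes the ring from oxygen to nitrogen. C4-N2 drops to a single bond, and O8-C4 rises to a double bond. The one group that differs stands on the ring carbon opposite C7: the difluoromethyl member has a difluoromethyl group there, and the hydrogen member has a hydrogen atom. This position is three ring bonds from C7, neither on an atom that gains or loses a bond nor next to one. Each product is a tertiary amide in which N2 bears its methyl group, the ring and the acetyl carbon C4. In the hydrogen member, that ring is an unsubstituted phenyl ring.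

Each structure is optimised at B3LYP-D3(BJ)/def2-SVP, and the harmonic frequencies are computed on it at the same level; gaps of 1.0 kcal/mol or less are left uncalled; either member's barrier starts from the reactant at its lowest located minimum; every barrier below is computed at B3LYP-D3(BJ)/def2-SVP in the gas phase; a free energy here means 298.15 K and an ideal gas at 1 atm for every molecule.

In electronic energy one finds a barrier of 38.7 kcal/mol for the difluoromethyl member and of 40.8 kcal/mol for the hydrogen member; the gap is 2.1 kcal/mol, and the lower barrier is the difluoromethyl member's.

In free energy the barrier is 37.8 kcal/mol for the difluoromethyl member and 40.0 kcal/mol for the hydrogen member; the gap is 2.2 kcal/mol, and the lower barrier is the difluoromethyl member's.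

The barriers move by -0.9 kcal/mol for the difluoromethyl member and by -0.8 kcal/mol for the hydrogen member between electronic energy and free energy; the hydrogen member's barrier less the difluoromethyl member's makes a gap of +2.1 kcal/mol before the change and of +2.2 kcal/mol after, a move of 0.1 kcal/mol.

With 178 pairs of 132 reactions of this class counted, a single barrier moves by a median of 1.0 kcal/mol, the gap of a pair by a median of 0.5 kcal/mol, signs left aside; eight of ten gaps stay within 0.9 kcal/mol; of the 99 pairs whose gap is called in electronic energy, the order in free energy is the same in 79, the reverse in none and too close to call in 20; this pair is among those counted.

Should a further pair of this class come up, the estimate of the gap in free energy is the gap in electronic energy, to within 0.9 kcal/mol in eight cases of ten; against a gap's 0.5 kcal/mol, a barrier's own median move is 1.0 kcal/mol: twice as much or more; the 0.9 kcal/mol comes from the spread of the gaps' moves and says nothing of the error of the harmonic treatment.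

For this pair the gap's move is 0.1 kcal/mol: within the 0.9 kcal/mol that covers eight cases of ten; and the order stands: the lower barrier is the difluoromethyl member's in electronic energy and in free energy.

How often such an estimate holds was counted on some computed cases of the class; for further cases it may hold less often.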